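Let us begin at the reactant end of the path, with the anion `CC(C)[C:3](C)(C)[C:9](=[O:5])[N-:7][Cl:1]` on the board in front of you. Read it from the left. You see an isopropyl group on C3, and C3 also bears two methyl groups. The fourth bond of C3 goes to C9. C9 is a carbonyl carbon: it is double-bonded to O5 and single-bonded to N7. N7 carries the negative charge, and its other bond goes to Cl1.

Now write the whole step under it: `CC(C)[C:3](C)(C)[C:9](=[O:5])[N-:7][Cl:1]>>CC(C)[C:3](C)(C)[N:7]=[C:9]=[O:5].[Cl-:1]`. As drawn, from left to right, this step is a Hofmann rearrangement of an N-haloamide anion to an isocyanate and a halide ion.

Compare the two sides with me, atom by atom. On the right you find N7 between C3 and C9, and Cl1 stands alone as the chloride ion. That gives you three bonds to follow. C3-N7 forms. C3-C9 breaks. N7-Cl1 breaks. Look at C9 as well: C9-N7 is single on the left and double on the right, and C9 keeps O5 in both drawings. Notice that C3 keeps its isopropyl group and its two methyl groups throughout, so the whole substituted carbon changes partner, from C9 to N7. Open for you are the position of the transition state and the order of the bonds, and we take them up as the path reaches them.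

Now the ground rules for the numbers. The setting, unless another is named: electronic energy, B3LYP-D3(BJ)/ma-def2-SVP (with p functions on hydrogen), a conductor-like polarizable continuum model of water, with a barrier measured from the minimum at the reactant end of the path; the geometries were optimised in that medium too. Bond orders are Wiberg bond orders in the IAO basis.

Where does the transition state lie? The transition state lies at 32% of the stretch of the path in which the bonds change. Keep your eye on C3-N7, C3-C9 and N7-Cl1 at that saddle point. 32% of the way along the stretch of the path in which the bonds change, the electronic energy at B3LYP-D3(BJ)/ma-def2-SVP (with p functions on hydrogen) in a conductor-like polarizable continuum model of water lies 12.2 kcal/mol above the minimum at the reactant end of the path; C3-N7 measures 2.23 Å (bond order 0.20), C3-C9 measures 1.79 Å (0.54), N7-Cl1 measures 2.39 Å (0.35). In the calculation, the climb to it comes out as a barrier of 12.2 kcal/mol at B3LYP-D3(BJ)/ma-def2-SVP (with p functions on hydrogen) in a conductor-like polarizable continuum model of water, in electronic energy, above the minimum at the reactant end of the path. Beside that stands a barrier of 20.3 kcal/mol at ωB97M-V/def2-TZVP//B3LYP-D3(BJ)/ma-def2-SVP (with p functions on hydrogen) in a conductor-like polarizable continuum model of water, in electronic energy, above the minimum at the reactant end of the path.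

Is this transition state early or late? Early or late is judged here by the bond orders: on average the three forming and breaking bonds have come 41% of their way at the transition state (early under 40%, late over 60%), which makes it central; the place on the way, in per cent of the stretch, is a second measure. And which bond has come furthest at the saddle point? At the transition state, N7-Cl1 is further along than C3-C9, and at the transition state, C3-N7 is less advanced than C3-C9.

Do the bonds change together or one after the other? Along the path N7-Cl1 changes before C3-N7, and along the path C3-N7 lags behind C3-C9. Along the path the bonds change in one stage.

Now go on along the path and turn to C3-N7, the one new bond on your list. 77% of the way along the stretch of the path in which the bonds change, the electronic energy at B3LYP-D3(BJ)/ma-def2-SVP (with p functions on hydrogen) in a conductor-like polarizable continuum model of water lies 17.8 kcal/mol below the minimum at the reactant end of the path; C3-N7 measures 1.78 Å (bond order 0.65), C3-C9 measures 2.17 Å (0.10), N7-Cl1 measures 2.94 Å (0.01). The path goes on beyond the point at 77% of that stretch: the energy there is still 32.4 kcal/mol above the minimum at the product end of the path. The calculation gives a reaction energy of -50.2 kcal/mol at B3LYP-D3(BJ)/ma-def2-SVP (with p functions on hydrogen) in a conductor-like polarizable continuum model of water, in electronic energy, between the minima at the two ends of the path. With the geometries unchanged, a better level, ωB97M-V/def2-TZVP, gives this step a reaction energy of -42.1 kcal/mol.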